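Two bonds are at stake in `CC(C)[N+:3]([BH3-:7])=[CH2:5]>>CC(C)[N:3]([BH2:7])[CH3:5]`: H7-C5 has to form and B7-H7 has to break. Look at what the drawing gives you. N3 carries an isopropyl group, C5 and B7. In the reactant, N3 has a formal plus charge, B7 has a formal minus charge, and C5 is a methylene end joined to N3 by a double bond. B7 holds three hydrogens, H7 among them. Both B7 and C5 are bonded to N3, so H7 travels between two neighbours of one nitrogen. On the right the formal charges are gone, C5 has become a methyl group, and C5-N3 drops to a single bond.

The step drawn here, read from left to right, is a hydride shift from boron to carbon in the Lewis adduct of a borane and an imine. The step starts from the Lewis adduct of the borane and the imine, and the B-N bond stays; the saddle point and the path are computed here for that adduct alone, in the gas phase.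

Now, what do you want to know about this step? How high is its saddle point? From which starting point is that height counted? What happens to the number when you change the level, and when you put a solvent around the adduct?

Our convention comes first: the level is ωB97M-V/def2-TZVP//B3LYP-D3(BJ)/def2-SVP in the gas phase, the energies are given in electronic energy and a barrier is counted from the reactant at its lowest located minimum, unless something else is named. So how high is it? The calculation gives a 28.3 kcal/mol barrier above the reactant at its lowest located minimum, in electronic energy at ωB97M-V/def2-TZVP//B3LYP-D3(BJ)/def2-SVP in the gas phase. Is there a second starting point for the count? Yes, the minimum at the reactant end of the path. From there you arrive at a 28.3 kcal/mol barrier above the minimum at the reactant end of the path, in electronic energy at ωB97M-V/def2-TZVP//B3LYP-D3(BJ)/def2-SVP in the gas phase.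

Next, keep the geometries and change the level. On the geometries optimised at B3LYP-D3(BJ)/def2-SVP, the saddle point's and those of the minima on both sides, the barrier in electronic energy above the reactant at its lowest located minimum in the gas phase comes to 30.0 kcal/mol at B3LYP-D3(BJ)/def2-SVP, 29.6 kcal/mol at B3LYP-D3(BJ)/6-31G(d), 29.2 kcal/mol at ωB97X-D/def2-SVP and 28.3 kcal/mol at ωB97M-V/def2-TZVP. Now take the shifts against the geometry's own level, one at a time. In electronic energy in the gas phase, the change from B3LYP-D3(BJ)/def2-SVP to B3LYP-D3(BJ)/6-31G(d)//B3LYP-D3(BJ)/def2-SVP moves the barrier, counted from the reactant at its lowest located minimum, by 0.4 kcal/mol: the two values count as about the same. And with the other functional? In electronic energy in the gas phase, the change from B3LYP-D3(BJ)/def2-SVP to ωB97X-D/def2-SVP//B3LYP-D3(BJ)/def2-SVP moves the barrier, counted from the reactant at its lowest located minimum, by 0.8 kcal/mol: the two values count as about the same.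

What about a surrounding medium? Two solvents come in here, each through two continuum models. Start with the first solvent. At B3LYP-D3(BJ)/def2-SVP, in electronic energy, a conductor-like polarizable continuum model of acetonitrile in place of the gas phase raises the barrier, counted from the reactant at its lowest located minimum, by 3.3 kcal/mol. Same solvent, other model? At B3LYP-D3(BJ)/def2-SVP, in electronic energy, the SMD (solvation model based on density) continuum model of acetonitrile in place of the gas phase raises the barrier, counted from the reactant at its lowest located minimum, by 3.9 kcal/mol. Now the second solvent. At B3LYP-D3(BJ)/def2-SVP, in electronic energy, a conductor-like polarizable continuum model of toluene in place of the gas phase raises the barrier, counted from the reactant at its lowest located minimum, by 1.8 kcal/mol. And its other model? At B3LYP-D3(BJ)/def2-SVP, in electronic energy, the SMD (solvation model based on density) continuum model of toluene in place of the gas phase raises the barrier, counted from the reactant at its lowest located minimum, by 2.1 kcal/mol.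

Where does the step lead? The step has a reaction energy that comes to -29.3 kcal/mol between the minima at the two ends of the path, in electronic energy at B3LYP-D3(BJ)/def2-SVP in the gas phase. It also has a reaction energy that comes to -29.5 kcal/mol between the minima at the two ends of the path, in electronic energy at ωB97M-V/def2-TZVP//B3LYP-D3(BJ)/def2-SVP in the gas phase.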